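`Cl[C:2]1=[CH:6][CH:3]=[CH:4]C1.COC(=O)[CH:5]=[CH2:8]`

Let us start at the board with the bonds. Two new bonds form, C2-C8 and C4-C5, between the chlorinated five-membered ring `Cl[C:2]1=[CH:6][CH:3]=[CH:4]C1` and the acrylate `COC(=O)[CH:5]=[CH2:8]`. Inside the ring, C2-C6 drops to a single bond and C3-C4 drops to a single bond, while C6-C3 rises to a double bond. In the acrylate, C8-C5 drops to a single bond. The chlorine stays on C2, the ester group stays on C5, and the bicyclic product is `COC(=O)[C@@H]1C[C@]2(Cl)C=C[C@H]1C2`. At the transition state the reacting atoms form a ring of six, endo, with the ester carbonyl group s-cis to the reacting C8-C5 double bond.

Now we ask what we mean when we say the barrier of this step. How high is it, in which kind of energy, and counted from where? We need a convention before we write any value: barriers are counted from the separated molecules; unless something else is named they are given in electronic energy, in the gas phase, at ωB97M-V/def2-TZVP//B3LYP-D3(BJ)/def2-SVP. In that convention the saddle point shows a barrier in electronic energy above the separated molecules at ωB97M-V/def2-TZVP//B3LYP-D3(BJ)/def2-SVP in the gas phase that comes to 12.7 kcal/mol.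

We walk through the kinds of energy one at a time. Zero-point energy is the vibrational energy that a molecule keeps even in its lowest vibrational state, and it differs between reactants and saddle point. With it included we have a barrier in electronic energy with zero-point energy above the separated molecules at ωB97M-V/def2-TZVP//B3LYP-D3(BJ)/def2-SVP in the gas phase that comes to 14.5 kcal/mol. The next kind on our list brings a barrier in enthalpy above the separated molecules at ωB97M-V/def2-TZVP//B3LYP-D3(BJ)/def2-SVP in the gas phase that comes to 13.7 kcal/mol. What does the step to free energy do? Here we write down a barrier in free energy (harmonic, 1 atm) above the separated molecules at ωB97M-V/def2-TZVP//B3LYP-D3(BJ)/def2-SVP in the gas phase that comes to 27.9 kcal/mol. How does the treatment of the low modes enter? With that treatment we find a barrier in free energy (low modes after Grimme, 1 atm) above the separated molecules at ωB97M-V/def2-TZVP//B3LYP-D3(BJ)/def2-SVP in the gas phase that comes to 28.5 kcal/mol. What does the standard state change? For the other standard state the calculation gives a barrier in free energy (low modes after Grimme, 1 M) above the separated molecules at ωB97M-V/def2-TZVP//B3LYP-D3(BJ)/def2-SVP in the gas phase that comes to 26.6 kcal/mol.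

So much for the kind of energy; now we turn to the starting point of the count. From where else do we count when two molecules meet? For the other starting point we obtain a barrier in electronic energy above the complex of the two partners at ωB97M-V/def2-TZVP//B3LYP-D3(BJ)/def2-SVP in the gas phase that comes to 17.5 kcal/mol. For the free energy from the same zero we note a barrier in free energy (low modes after Grimme, 1 atm) above the complex of the two partners at ωB97M-V/def2-TZVP//B3LYP-D3(BJ)/def2-SVP in the gas phase that comes to 20.6 kcal/mol. How far apart do the two zeros lie at the level of the geometry? There, counted from the complex of the two partners the barrier in electronic energy at B3LYP-D3(BJ)/def2-SVP in the gas phase is 6.9 kcal/mol higher than counted from the separated molecules. Keep basis-set superposition in mind: with a double-zeta basis, partners that sit close use each other's basis functions, so the complex and the saddle point both come out a few kcal/mol too low relative to the separated molecules.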